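On seeing `C/[CH:9]=[CH:4]/[CH:1]=[CH2:8].Clc1cccc(C[CH:2]=[O:5])c1>>C[C@@H:9]1[CH:4]=[CH:1][CH2:8][C@@H:2](Cc2cccc(Cl)c2)[O:5]1`, the forecaster thought of a six-membered ring closing across the carbonyl group in a single event. As drawn, from left to right, this step is a hetero-Diels-Alder reaction of a diene with a heterodienophile. Partner A is `[CH2:8]=[CH:1]/[CH:4]=[CH:9]/C`, which bears C1, C4, C8 and C9, and partner B is `[O:5]=[CH:2]Cc1cccc(Cl)c1`, which bears C2 and O5.

Read the drawing from end to end. C8 is the methylene end of partner A, and C9 is the end that bears the methyl group. C2 is the carbonyl carbon of partner B, and a methylene links it to the chlorinated benzene ring. C8-C2 forms between those two carbons, and C9-O5 forms between the methyl-bearing carbon and the carbonyl oxygen. In the same step C2-O5 drops to a single bond, C8-C1 and C4-C9 each drop to a single bond, and C1-C4 rises to a double bond. The product ring holds O5, C2, C8, C1, C4 and C9, with the benzyl group on C2 and the methyl group on C9.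

The forecaster reasoned that C2 should be the electrophilic end of the carbonyl group. It reasoned that partner A should be electron-rich, with its largest donor coefficient at C8. The forecaster expected that match of ends to make the transition state clearly uneven. C8-C2 should be fairly short there. The forecaster argued that C9-O5 should stay noticeably longer because the methyl group on C9 would stabilize positive character at that carbon. It also argued that oxygen would be the weaker partner at this stage. For the barrier, the forecaster judged that partner B would be a mediocre reactant, with only a benzyl group and no Lewis acid to help. The forecaster assumed that the methyl group of partner A would help only a little. It assumed that the aryl group would be too remote to add much. The forecaster concluded that the transition state should be central, with one bond developed and the other still long.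

Now to the climb itself. Energies are given in electronic energy at ωB97M-V/def2-TZVP//B3LYP-D3(BJ)/def2-SVP in the gas phase and a barrier is counted from the separated molecules, unless something else is named. This step's numbers are for its exo transition state, which lies above the endo one. A first figure for the climb is a 14.5 kcal/mol barrier at B3LYP-D3(BJ)/def2-SVP in the gas phase, in electronic energy, above the separated molecules. Next comes a 21.0 kcal/mol barrier at ωB97M-V/def2-TZVP//B3LYP-D3(BJ)/def2-SVP in the gas phase, in electronic energy, above the separated molecules. The blind forecast of 27.0 kcal/mol for the barrier in electronic energy above the separated molecules at ωB97M-V/def2-TZVP//B3LYP-D3(BJ)/def2-SVP in the gas phase came out 6.0 kcal/mol too high. Reshaping the partners costs energy, and the electronic distortion energy of partner A at B3LYP-D3(BJ)/def2-SVP in the gas phase, 26.4 kcal/mol, is larger than that of partner B, 15.4 kcal/mol. Opposite that cost stands an electronic interaction energy of -27.2 kcal/mol between the two distorted partners at the transition state at B3LYP-D3(BJ)/def2-SVP in the gas phase. The whole step carries a -29.2 kcal/mol reaction energy at ωB97M-V/def2-TZVP//B3LYP-D3(BJ)/def2-SVP in the gas phase, in electronic energy, between the separate, relaxed molecules of the two sides.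

The geometry of the saddle point comes next, and this point has a single imaginary frequency of 514i cm-1. On the carbon side, the optimised structure has a C8-C2 distance of 2.04 Å at the transition state. The forecast of 2.05 Å for C8-C2 came out 0.01 Å too long, which counts as a hit. The oxygen side shows a C9-O5 distance of 2.08 Å. For this distance, the forecast of 2.35 Å for C9-O5 came out 0.27 Å too long. The finished ring has a C8-C2 distance of 1.53 Å at the product end of the path and a C9-O5 distance of 1.42 Å.

Then the bonds themselves, where the bond orders are of Wiberg's kind, in the IAO basis and the charges are IAO charges, at B3LYP-D3(BJ)/def2-SVP. Between the two new bonds, the bond order of C8-C2 at the transition state, 0.48, is larger than that of C9-O5, 0.32. The old carbonyl link stands at a C2-O5 bond order of 1.45 at the transition state. The carbon chain of partner A shows a C8-C1 bond order of 1.41, a C1-C4 bond order of 1.43 and a C4-C9 bond order of 1.43. C8-C2 has made 48% of its change in bond order, and C9-O5 has made 33% of its change in bond order. On average the two forming bonds stand at 41% of their change in bond order. The structure has a synchronicity of 0.82 at the transition state. Between the two ends of the reaction, along the path the bonds change in one stage. The blind forecast that the transition state would be central holds: this is a central transition state.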